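Start with the drawing. In `C/[N+:1]([O-:8])=[CH:2]/c1cccs1`, N1 carries a methyl group and O8, and it bears the formal plus charge while O8 bears the formal minus. C2 is double-bonded to N1. C2 also holds one hydrogen and a thiophene ring, attached through a ring carbon next to the ring sulfur. O8, N1 and C2 make a three-atom unit, with O8 and C2 at its ends. The other partner is `C1CC[C:4](=[S:7])C1`. Its ring has five carbons. C4 sits in that ring, with two methylene neighbours, and carries S7 through a double bond. S7 is terminal and has no other substituent.

Now both sides at once: `C/[N+:1]([O-:8])=[CH:2]/c1cccs1.C1CC[C:4](=[S:7])C1>>C[N:1]1[O:8][C:4]2(CCCC2)[S:7][C@H:2]1c1cccs1`.

As drawn, from left to right, this step is a 1,3-dipolar cycloaddition of a nitrone to a thiocarbonyl group.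

Two bonds form in the drawing, C2-S7 and O8-C4. C2-N1 drops to a single bond. S7-C4 drops to a single bond. S7 is the atom that C2 must reach, and O8 is the atom that C4 must reach. A new ring closes through N1, O8, C4, S7 and C2. C4 then belongs to two rings, and the thiophene ring stays on C2. N1 keeps its methyl group. The formal charges are gone in the drawn product.

I take the path in order, from the reactant end. For every number ahead, the level is B3LYP-D3(BJ)/def2-SVP in the gas phase, the energies are given in electronic energy and a barrier is counted from the complex of the two partners, unless something else is named. Bond orders are Wiberg bond orders in the IAO basis.

I look at the four atoms C2, S7, O8 and C4. The point at 1% of the stretch of the path in which the bonds change has an electronic energy at B3LYP-D3(BJ)/def2-SVP in the gas phase of 3.8 kcal/mol above the complex of the two partners, with 2.96 Å for C2-S7 (bond order 0.04), 2.63 Å for O8-C4 (0.06).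

Where does the transition state lie? The transition state comes at 57% of the stretch of the path in which the bonds change.

How far have the two forming bonds come there? Early or late is judged here by the bond orders: on average the two forming bonds have come 46% of their way at the transition state (early under 40%, late over 60%), which makes it central; the place on the way, in per cent of the stretch, is a second measure.

How high is that saddle point? The calculation puts it at a barrier of 12.9 kcal/mol above the complex of the two partners, in electronic energy at B3LYP-D3(BJ)/def2-SVP in the gas phase. Beside it stands a barrier of 13.4 kcal/mol above the complex of the two partners, in electronic energy at ωB97M-V/def2-TZVP//B3LYP-D3(BJ)/def2-SVP in the gas phase. Along the path the bonds change in one stage.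

Over the top I return to C2, S7, O8 and C4. The point at 73% of the stretch of the path in which the bonds change has an electronic energy at B3LYP-D3(BJ)/def2-SVP in the gas phase of 9.5 kcal/mol above the complex of the two partners, with 2.33 Å for C2-S7 (bond order 0.55), 1.70 Å for O8-C4 (0.69). The point at 73% of that stretch is not the path's end: its energy stands 12.8 kcal/mol above the minimum at the product end of the path. For the whole step I take a reaction energy that comes to -3.3 kcal/mol between the minima at the two ends of the path, in electronic energy at B3LYP-D3(BJ)/def2-SVP in the gas phase. On the same geometries the more reliable ωB97M-V/def2-TZVP gives this step a reaction energy of -12.3 kcal/mol.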